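Start with what you can read off the drawings. In `CC(C)(C)[CH:5]=[C:6]=O`, C5 carries a tert-butyl group and one hydrogen, and it is double-bonded to C6, which also holds a doubly bonded oxygen. In `BrC=[C:2]=[O:4]`, C2 is double-bonded to O4 on one side and, on the other, to a carbon that carries bromine and a hydrogen. What has to change? C5-C2 forms and C6-O4 forms, while C5-C6 drops to a single bond and C2-O4 drops to a single bond. The product, `CC(C)(C)[C@@H]1C(=O)O/C1=C\Br`, has a four-membered ring made of three carbons and one oxygen, with the bromine-bearing carbon outside that ring.

The step drawn here, read from left to right, is a [2+2] cycloaddition of two ketenes to a 4-alkylidene beta-lactone (the diketene type).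

How high is the barrier of this step? And when you quote it, which number do you mean? Let us fix the convention: barriers are counted from the separated molecules; unless something else is named they are given in electronic energy, in the gas phase, at ωB97M-V/def2-TZVP//B3LYP-D3(BJ)/def2-SVP. On that footing, the calculation finds a 13.4 kcal/mol barrier in electronic energy above the separated molecules at ωB97M-V/def2-TZVP//B3LYP-D3(BJ)/def2-SVP in the gas phase.

Now walk through the kinds of energy, one at a time. What happens with zero-point energy? You arrive at a 14.9 kcal/mol barrier in electronic energy with zero-point energy above the separated molecules at ωB97M-V/def2-TZVP//B3LYP-D3(BJ)/def2-SVP in the gas phase. And for enthalpy? The same saddle point has a 14.4 kcal/mol barrier in enthalpy above the separated molecules at ωB97M-V/def2-TZVP//B3LYP-D3(BJ)/def2-SVP in the gas phase.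

Next, the harmonic treatment gives a 28.1 kcal/mol barrier in free energy (harmonic, 1 atm) above the separated molecules at ωB97M-V/def2-TZVP//B3LYP-D3(BJ)/def2-SVP in the gas phase. The free energy of activation is the gap in free energy between the transition state and the starting molecules, and it is the quantity that enters the rate constant of a step. Change the standard state and you read a 26.2 kcal/mol barrier in free energy (harmonic, 1 M) above the separated molecules at ωB97M-V/def2-TZVP//B3LYP-D3(BJ)/def2-SVP in the gas phase. What about the low modes? Treated after Grimme, they give a 28.4 kcal/mol barrier in free energy (low modes after Grimme, 1 atm) above the separated molecules at ωB97M-V/def2-TZVP//B3LYP-D3(BJ)/def2-SVP in the gas phase. With the other standard state, the same treatment gives a 26.5 kcal/mol barrier in free energy (low modes after Grimme, 1 M) above the separated molecules at ωB97M-V/def2-TZVP//B3LYP-D3(BJ)/def2-SVP in the gas phase.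

Next, keep the geometries and change the level of theory. What do you get? Side by side, the barrier in electronic energy above the separated molecules in the gas phase, always with the saddle point and the minima on both sides as optimised at B3LYP-D3(BJ)/def2-SVP, comes to 12.4 kcal/mol at B3LYP-D3(BJ)/def2-SVP, 11.7 kcal/mol at M06-2X/6-31G(d), 13.2 kcal/mol at ωB97X-D/def2-SVP and 13.4 kcal/mol at ωB97M-V/def2-TZVP. Now measure two of these against the level that produced the geometries. On the one hand, going from B3LYP-D3(BJ)/def2-SVP to M06-2X/6-31G(d)//B3LYP-D3(BJ)/def2-SVP, in electronic energy in the gas phase, moves the barrier, counted from the separated molecules, by 0.7 kcal/mol, which counts as about the same. On the other, going from B3LYP-D3(BJ)/def2-SVP to ωB97X-D/def2-SVP//B3LYP-D3(BJ)/def2-SVP, in electronic energy in the gas phase, moves the barrier, counted from the separated molecules, by 0.8 kcal/mol, which counts as about the same.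

Last, what does a continuum around the molecules do to the barrier? Two continuum models of one set of surroundings come first: going from the gas phase to a conductor-like polarizable continuum model of acetonitrile at B3LYP-D3(BJ)/def2-SVP, in electronic energy, lowers the barrier, counted from the separated molecules, by 7.7 kcal/mol, and going from the gas phase to the SMD (solvation model based on density) continuum model of acetonitrile at B3LYP-D3(BJ)/def2-SVP, in electronic energy, lowers the barrier, counted from the separated molecules, by 8.0 kcal/mol. The same two kinds of model serve for the other surroundings: going from the gas phase to a conductor-like polarizable continuum model of toluene at B3LYP-D3(BJ)/def2-SVP, in electronic energy, lowers the barrier, counted from the separated molecules, by 4.0 kcal/mol, and going from the gas phase to the SMD (solvation model based on density) continuum model of toluene at B3LYP-D3(BJ)/def2-SVP, in electronic energy, lowers the barrier, counted from the separated molecules, by 3.3 kcal/mol.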